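`C[C:1](=[CH2:9])[CH-:6][N+:4]#[C:7]CC#N`

In this step a methyl group sits on C1, a cyanomethyl group sits on C7, and C9 is a methylene end: `C[C:1](=[CH2:9])[CH-:6][N+:4]#[C:7]CC#N>>C[C:1]1=[CH:6][N:4]=[C:7](CC#N)[CH2:9]1`. The step drawn here, read from left to right, is a 1,5-electrocyclisation of a C-vinyl nitrile ylide. The reactant `[CH2:9]=[C:1](C)[CH-:6][N+:4]#[C:7]CC#N` is an open chain, neutral overall, with formal charges on two neighbouring atoms: C6, which carries one hydrogen, bears the negative charge, and N4 bears the positive one. N4 is joined to C7 by a triple bond, and C6 is also bonded to C1, which is joined to C9 by a double bond. The product `C[C:1]1=[CH:6][N:4]=[C:7](CC#N)[CH2:9]1` is a five-membered ring containing one nitrogen atom, with no formal charge on any atom. The new bond is C7-C9. C1-C9 drops to a single bond, and C6-C1 rises to a double bond. The triple bond at N4 is drawn as a double bond on the product side. No bond breaks outright. All energies are electronic energies in the gas phase; one set of geometries, optimised at B3LYP-D3(BJ)/def2-SVP, serves both levels; a reaction energy is the difference between the reactant and the product, each at its lowest located minimum. This step's reaction energy is -45.3 kcal/mol at M06-2X/def2-TZVP and -48.9 kcal/mol at ωB97M-V/def2-TZVP: a shift of -3.6 kcal/mol. Within the class, over 145 counted steps, the shift has a median of -3.9 kcal/mol, eight of ten from -4.3 kcal/mol to -3.1 kcal/mol; this step is among those counted and lies inside that span. On a further step of the class, the reaction energy at ωB97M-V/def2-TZVP is estimated as the one at M06-2X/def2-TZVP less 3.9 kcal/mol, usually to within 0.8 kcal/mol (how far that span reaches from its median); what the margin covers is the shift's spread among the counted steps, not the error of either level. Worked on this step, -45.3 kcal/mol less 3.9 kcal/mol makes -49.2 kcal/mol; the calculation at ωB97M-V/def2-TZVP has -48.9 kcal/mol; the difference, 0.3 kcal/mol, is inside the margin; the rule aside, 3.6 kcal/mol separates the value at M06-2X/def2-TZVP from the value at ωB97M-V/def2-TZVP.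

How often such an estimate holds was counted on some computed cases of the class; for further cases it may hold less often.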